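`S1C[CH2:4][N:3]([CH2:6]1)[C:7](=[O:2])[c:5]1cn(c2c(OC)c(c(F)cc2[c:1]1=O)N1CC2[C@H](C1)CCCC=2)C1CC1`

Both sides of this step carry the same bonds: the quinolone core with its fluorine, methoxy group and cyclopropyl group, the fused bicyclic amine, and the five-membered ring holding N3 and sulfur. Here is the molecule: `S1C[CH2:4][N:3]([CH2:6]1)[C:7](=[O:2])[c:5]1cn(c2c(OC)c(c(F)cc2[c:1]1=O)N1CC2[C@H](C1)CCCC=2)C1CC1` The moving part is C7-N3, which ties the carbonyl carbon C7 to N3 of the sulfur ring. The step is a turn around the bond from carbon to nitrogen of a tertiary amide. Note the neighbours: C7 also holds C5 of the quinolone, and C1 next door carries the ring ketone. Both geometries and energies were produced by OrbMol v2, a neural network potential.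

The forecaster treated C7-N3 as a true amide partial double bond, whose rotation broke the donation from N3 into the carbonyl. The barrier was judged smaller than in a simple dialkyl amide: the gas phase offered nothing to stabilise the polar form, the sulfur-bearing methylene C6 pulled electron density from N3, and C5 competed for the carbonyl while adding crowding with the ketone on C1. The quinolone ring was pictured sitting twisted out of the amide plane at the minimum, free to relax further during the rotation. The five-membered ring was thought to tie back the nitrogen substituents and help planarity a little, with N3 going pyramidal at the saddle point. The two rotamers seemed to differ only by swapping methylenes of similar size, which suggested a tiny energy gap. The start got the slight edge, as the more acidic hydrogens on C6 were thought to favour contact with O2. The forecaster also pictured the axis stretching as conjugation was lost.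

Okay, energies first. Counting starts at the starting minimum, with gas-phase electronic energy. The calculation returns a climb of 16.0 kcal/mol to the saddle point, then a barrier of 17.0 kcal/mol for the way back. The path started from one initial conformer. The forecast of 14.0 kcal/mol for the barrier came out 2.0 kcal/mol too low. The end lies 1.0 kcal/mol below the start. For end minus start the forecast was 0.3 kcal/mol, 1.3 kcal/mol too high.

Geometry next. C6 and C4 trade places: C6 is on the side of O2 before the turn, C4 after the turn. At the transition state the dihedral angle O2-C7-N3-C4 comes to 57°; it is about 165° before the turn and about -5° after the turn. The dihedral angle O2-C7-N3-C6 runs from about 0° before the turn to -66° at the transition state and to about -155° after the turn. At the saddle point both groups on N3 lean toward O2, one on each face of the carbonyl plane. C7-N3 measures 1.44 Å in the transition structure, against 1.35 Å before the turn and 1.36 Å after the turn. The forecast of 1.44 Å for the axis at the transition state met the computed value. The total of the bond angles around N3 reads about 335° at the saddle, against 359° before the turn and 355° after the turn. Only one of the two paths over the top was calculated. On the carbonyl side, C7-O2 runs from 1.23 Å before the turn to 1.21 Å at the saddle and to 1.22 Å after the turn. Out at the quinolone end, before the turn C7-C5 is 1.50 Å, at the transition state 1.48 Å, after the turn 1.50 Å. C5-C7 turns as well on the way: before the turn the departure from flat about C5-C7 is about 45°, at the saddle point about 35°, after the turn about 40°. The potential stands in for ωB97M-V/def2-TZVPD.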